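Which bonds change in the step `Cl[C:2]([CH:5]=[C:9]=[O:4])=[O:10].COC(=O)c1ccc([C:7](C)=[O:1])cc1>>COC(=O)c1ccc([C@@:7]2(C)[O:10][C:2](Cl)=[CH:5][C:9](=[O:4])[O:1]2)cc1`, and how high is its barrier?

Two bonds have to be made, O10-C7 and C9-O1, and none is broken outright. As drawn, O10-C2 drops to a single bond, C5-C9 drops to a single bond, and C7-O1 drops to a single bond, while C2-C5 rises to a double bond. O4-C9 is drawn as a double bond on both sides.

The structures show where these bonds lie. The partner `[O:4]=[C:9]=[CH:5][C:2](=[O:10])Cl` holds the four-atom chain O10, C2, C5, C9: O10 is the carbonyl oxygen on the acid chloride carbon C2, and C5, which bears the one hydrogen, joins C2 to the ketene carbon C9, whose terminal oxygen is O4. The partner `COC(=O)c1ccc([C:7](C)=[O:1])cc1` brings the two-atom unit C7 and O1, the ketone group of an acetyl substituent on an aryl ring, with a methyl ester para to it. O10 bonds to the ketone carbon C7, and the ketone oxygen O1 bonds to the ketene carbon C9. The two ends of the chain are tied to the two ends of the ketone group, so a ring closes through C7, O10, C2, C5, C9 and O1, six atoms in all. The product is `COC(=O)c1ccc([C@:7]2(C)[O:1][C:9](=[O:4])[CH:5]=[C:2](Cl)[O:10]2)cc1`. In its ring C2 keeps the chlorine and carries the double bond to C5, C9 keeps O4 as a carbonyl group, and C7 is a stereocentre bearing the methyl group, the aryl group, O10 and O1. The aryl ring and the ester group pass through unchanged, and no atom leaves.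

Energies are electronic, at B3LYP-D3(BJ)/def2-SVP; the barrier is counted from the complex of the two partners; each number in a solvent rests on single points at the gas-phase geometries and is set against the gas phase; 0.5 kcal/mol or less counts as about the same. The calculation finds a barrier of 8.2 kcal/mol in the gas phase for this step. Acetonitrile raises the barrier by 0.8 kcal/mol in the conductor-like model and raises it by 0.1 kcal/mol in SMD: the second counts as about the same as in the gas phase. Toluene raises the barrier by 0.4 kcal/mol in the conductor-like model and lowers it by 0.2 kcal/mol in SMD: both count as about the same as in the gas phase. Between the two solvents in the conductor-like model the barrier differs by 0.4 kcal/mol, which counts as about the same. By charge is meant the IAO charge. The labelled atoms are C2, C5, C9, O4 and O10 of the ketene partner and C7 and O1 of the ketone group, and at them O10-C7 and C9-O1 form, C2-C5 rises to a double bond, O10-C2, C5-C9 and C7-O1 drop to single bonds, and O4-C9 stands double on both sides as drawn. At the transition state the labelled atoms bear 0.12 e more charge, signs aside, than at the reactant end of the path. Of every 100 steps computed alike whose labelled atoms bear over 0.10 e more charge, signs aside, at the transition state, acetonitrile in the conductor-like model lowers the barrier in 62, leaves it about the same in 21 and raises it in 17: this step is one of the 17 with the higher barrier; in SMD acetonitrile leaves this step's barrier about the same.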